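`c1ccc([C:7]#[N+:5][CH2-:8])cc1.Clc1cccc([C:2]#[CH:3])c1>>Clc1cccc([C:2]2=[CH:3][CH2:8][N:5]=[C:7]2c2ccccc2)c1`

`c1ccc([C:7]#[N+:5][CH2-:8])cc1.Fc1c(F)c(F)c([C:2]#[CH:3])c(F)c1F>>Fc1c(F)c(F)c([C:2]2=[CH:3][CH2:8][N:5]=[C:7]2c2ccccc2)c(F)c1F`

The two reactions shown share their class: either one, taken from left to right as drawn, is a 1,3-dipolar cycloaddition of a nitrile ylide to an alkyne.

Both reactions start from the same nitrile ylide: a phenyl group on C7, then N5, then the methylene end C8, drawn with a plus charge on N5 and a minus charge on C8. The partner on the left-hand side is in each case a terminal alkyne, with a triple bond between C2 and C3, a hydrogen on C3 and an aryl ring on C2. On the right-hand side of each reaction stands one neutral molecule with a five-membered ring. The ring runs C2, C3, C8, N5, C7 and back to C2. Two bonds form, C7-C2 and C8-C3, each joining an end of the ylide to a carbon of the alkyne. C2-C3 is a double bond on the right-hand side. The carbon-nitrogen triple bond of the ylide is a double bond in the ring, and the two formal charges are gone.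

The one group that changes is the aryl ring on C2: the 3-chlorophenyl member carries a 3-chlorophenyl group there, the pentafluorophenyl member a pentafluorophenyl group. On both sides this group sits directly on C2, an atom whose bonds change: an alkyne carbon on the left-hand side, a ring carbon bonded to C3 and C7 on the right-hand side. The chlorine and the five fluorines stand further off, on the aryl ring itself.

Which member has the lower, that is the more negative, reaction energy is said only for differences above 1.0 kcal/mol; the four reaction energies are electronic energies, computed at B3LYP-D3(BJ)/def2-SVP; right-hand side less left-hand side, taken between the separate, relaxed molecules of the two sides: that is either member's reaction energy; reactants and products keep their gas-phase structures, and the solvent model is applied to these in a single-point calculation.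

The reaction energies in the gas phase are -91.5 kcal/mol (the 3-chlorophenyl member) and -93.1 kcal/mol (the pentafluorophenyl member); the two differ by 1.6 kcal/mol, with the pentafluorophenyl member the lower.

In a conductor-like polarizable continuum model of toluene the 3-chlorophenyl member shows a reaction energy of -91.1 kcal/mol, the pentafluorophenyl member one of -92.9 kcal/mol; the two differ by 1.8 kcal/mol, with the pentafluorophenyl member the lower.

On paper, the pentafluorophenyl member's reaction forwards and the 3-chlorophenyl member's backwards add up to an exchange, whose energy is the pentafluorophenyl member's reaction energy less the 3-chlorophenyl member's.

As the medium changes, the 3-chlorophenyl member's reaction energy shifts by +0.4 kcal/mol, the pentafluorophenyl member's by +0.2 kcal/mol; the difference was -1.6 kcal/mol and becomes -1.8 kcal/mol: a change of 0.2 kcal/mol.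

For this class the count runs over 175 pairs, which draw on 187 reactions: the median sizes are 0.6 kcal/mol for the shift of a reaction energy and 0.2 kcal/mol for the change of a difference; in eight pairs out of ten the change stays at 0.3 kcal/mol or less; ranking is possible in the gas phase for 99 pairs: in the conductor-like model of toluene the ranking comes out the same in 93, opposite in none, too close to call in 6; this pair was itself counted.

Looking ahead to the next pair of this class, the difference in the gas phase serves as the estimate in the conductor-like model of toluene, to within 0.3 kcal/mol eight times out of ten; of the 99 ranked pairs the ranking survives in 93; one reaction energy alone shifts by 0.6 kcal/mol in the median, at least double the 0.2 kcal/mol of a difference; agreement between the two settings is counted; the accuracy of the continuum model is a separate matter.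

This pair's own difference changes by 0.2 kcal/mol between the two settings, within the rule's 0.3 kcal/mol; the pentafluorophenyl member stays the lower member, in the gas phase and in the conductor-like model of toluene.

How often such an estimate holds was counted on some computed cases of the class; for further cases it may hold less often.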